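What has to happen to the bonds in `C[N+:5](C)([O-:3])[CH2:4]/[CH:2]=[CH:1]/c1ccncc1>>C[N:5](C)[O:3][C@H:1](c1ccncc1)[CH:2]=[CH2:4]`, and how high is the barrier of this step?

The answer opens with the bonds: C1-O3 forms and C4-N5 breaks. C2-C4 rises to a double bond, and C1-C2 drops to a single bond. All four changes belong to the same step.

Take the left-hand structure atom by atom. N5 bears a formal plus charge and four substituents: two methyl groups, O3 and C4. O3 is bonded to N5 alone and bears the formal minus charge. C4 is a methylene carbon joined to N5 and C2. C2 and C1 share the double bond, drawn trans, and C1 carries a pyridine ring, attached through the ring carbon opposite the ring nitrogen. That ring has six atoms, and its bonds stay as they are.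

Now follow the chain O3, N5, C4, C2, C1. O3 and C1 stand at its two ends, and the new bond joins exactly these ends. The nitrogen-oxygen bond lies inside the chain and stays in place.

The right-hand structure carries the result. N5 is now a neutral nitrogen with its two methyl groups and O3. O3 is neutral too and links N5 to C1. C1 bears hydrogen, the pyridine ring, O3 and C2, and it is drawn as a stereocentre with one defined configuration. C2 and C4 make up the terminal vinyl group, with C4 as its methylene end. So the three-carbon unit is tied to nitrogen through C4 on the left and to oxygen through C1 on the right, and the two formal charges of the reactant are gone in the product.

Each number in a solvent rests on single points at the gas-phase geometries, in electronic energy at B3LYP-D3(BJ)/def2-SVP, and is set against the gas phase; the barrier is counted from the minimum at the reactant end of the path; up to 0.5 kcal/mol counts as about the same. The calculation gives this step a barrier of 9.0 kcal/mol in the gas phase. For acetonitrile, the conductor-like model raises the barrier by 4.6 kcal/mol; SMD raises it by 3.6 kcal/mol. For toluene, the conductor-like model raises the barrier by 2.5 kcal/mol; SMD raises it by 1.8 kcal/mol. Acetonitrile leaves the barrier 2.1 kcal/mol above where toluene leaves it, both in the conductor-like model. Charges are IAO charges. The labelled atoms are, as drawn, the carbons C1, C2 and C4 of the chain, together with N5 and O3; at them C1-O3 forms, C4-N5 breaks, C2-C4 rises to a double bond and C1-C2 drops to a single bond. Signs aside, the labelled atoms bear 0.32 e less charge at the transition state than at the reactant end of the path. Take 100 steps computed alike whose labelled atoms bear over 0.10 e less charge, signs aside, at the transition state: acetonitrile in the conductor-like model lowers the barrier in 31 of them, leaves it about the same in 38 and raises it in 31; this step is among the 31 with the higher barrier; in SMD acetonitrile raises this step's barrier. This step's gas-phase barrier is better taken from ωB97M-V/def2-TZVP, which on the same geometries gives 20.3 kcal/mol.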